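`C[CH:8]=[N+:7]=[N-:5].COC[C:4]#[N:3]`

Which bonds have to be made and broken among C8, N7, N5, C4 and N3 in `C[CH:8]=[N+:7]=[N-:5].COC[C:4]#[N:3]>>COC[C:4]1=[N:3][N:5]=[N:7][C@H:8]1C`?

As drawn, from left to right, this step is a 1,3-dipolar cycloaddition of a diazo compound to a nitrile.

What are the two molecules on the left? One is diazoethane: C8 carries a methyl group and one hydrogen and is double-bonded to N7, which bears the formal plus charge, while N5 at the end of the chain bears the formal minus charge. The other is methoxyacetonitrile, whose nitrile carbon C4 carries a methoxymethyl group and is triple-bonded to the terminal N3.

What is new on the right? Two bonds form, C8-C4 and N5-N3, and the product is one neutral molecule with a five-membered ring running C4, N3, N5, N7, C8. No pair of atoms loses its connection outright. C8-N7 drops to a single bond. C4-N3 is a double bond in the ring.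

What surrounds C8 in the product? It is a stereocentre bearing methyl, hydrogen, N7 and C4, drawn as one enantiomer.

Reaction energies are differences between the separate, relaxed molecules of the two sides; all energies are electronic energies in the gas phase; the geometries come from B3LYP-D3(BJ)/def2-SVP and stay the same at both levels.

From M06-2X/def2-TZVP to ωB97M-V/def2-TZVP this step's reaction energy goes from -14.9 kcal/mol to -19.6 kcal/mol: the reaction energy shifts by -4.7 kcal/mol.

Within the class, over 63 counted steps, shifts run from -5.3 kcal/mol to -3.9 kcal/mol in eight cases of ten, with a median of -4.5 kcal/mol; this step, one of those counted, lies inside that span.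

For a further step of this class, the class's rule gives its reaction energy at ωB97M-V/def2-TZVP as the one at M06-2X/def2-TZVP less 4.5 kcal/mol, give or take 0.8 kcal/mol (how far the span above reaches from its median); what the margin covers is the shift's spread among the counted steps, not the error of either level.

On this step: -14.9 kcal/mol less 4.5 kcal/mol gives -19.4 kcal/mol; the calculation at ωB97M-V/def2-TZVP has -19.6 kcal/mol; the difference, 0.2 kcal/mol, is inside the margin.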